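`C[Si](C)(C)C[n:6]1[n:5][c:4](C)[o:2][c:7]1=O>>C[Si](C)(C)C[N-:6][N+:5]#[C:4]C.O=[C:7]=[O:2]`

`C[c:4]1[n:5][n:6](-c2c(F)c(F)c(F)c(F)c2F)[c:7](=O)[o:2]1>>C[C:4]#[N+:5][N-:6]c1c(F)c(F)c(F)c(F)c1F.O=[C:7]=[O:2]`

As drawn, from left to right, either reaction is a loss of carbon dioxide from a 1,3,4-oxadiazol-2(3H)-one to a nitrile imine.

The single change between the two structures is the group on N6, an atom that loses a bond in the reaction. In the (trimethylsilyl)methyl member, a methylene carbon joins N6 to a silicon atom that bears three methyl groups. In the pentafluorophenyl member, N6 is bonded directly to one carbon of a six-membered carbon ring, and each of the other five ring carbons bears a fluorine atom. The remainder of the two reactants is identical: a five-membered ring runs from O2 through C4, N5, N6 and C7 back to O2. C4 bears a methyl group and is double-bonded to N5, N5 is singly bonded to N6, and C7 carries a carbonyl oxygen outside the ring and is bonded to N6 and O2. In each member, C4-O2 and N6-C7 break, and no new bond forms between separate atoms. The ring opens at these two places and gives two fragments. C7 departs with O2 and the carbonyl oxygen as carbon dioxide, in which C7-O2 rises to a double bond. The other fragment is the nitrile imine, an open chain of C4, N5 and N6. In it, C4-N5 is drawn as a triple bond, N5 has a positive formal charge and N6 a negative one. C4 keeps its methyl group and N6 its varied group.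

Gaps of 1.0 kcal/mol or less are left uncalled; a barrier means, for both members, the height above the reactant at its lowest located minimum; electronic energy and the gas phase apply to every barrier here; the geometries come from B3LYP-D3(BJ)/def2-SVP for both levels. The (trimethylsilyl)methyl member's barrier stands at 55.0 kcal/mol and the pentafluorophenyl member's at 50.9 kcal/mol at B3LYP-D3(BJ)/def2-SVP; the pentafluorophenyl member's is the lower by 4.1 kcal/mol. At ωB97M-V/def2-TZVP the barrier is 60.7 kcal/mol for the (trimethylsilyl)methyl member and 56.4 kcal/mol for the pentafluorophenyl member: the two lie 4.3 kcal/mol apart, and the pentafluorophenyl member has the lower barrier. Set against B3LYP-D3(BJ)/def2-SVP, ωB97M-V/def2-TZVP moves the (trimethylsilyl)methyl member's barrier by +5.7 kcal/mol and the pentafluorophenyl member's by +5.5 kcal/mol; taken as the pentafluorophenyl member's barrier less the (trimethylsilyl)methyl member's, the gap is -4.1 kcal/mol at B3LYP-D3(BJ)/def2-SVP and -4.3 kcal/mol at ωB97M-V/def2-TZVP, a move of 0.2 kcal/mol. Over 86 counted pairs, made of 41 reactions of this class, the sizes of the moves have these medians: 5.6 kcal/mol for a barrier, 0.1 kcal/mol for a gap; for eight of ten gaps the move is 0.8 kcal/mol or less; counted over the 29 pairs whose gap is called at B3LYP-D3(BJ)/def2-SVP: the same order at ωB97M-V/def2-TZVP in 28, the other order in none, too close to call in 1; the count takes in this pair too. When a further pair of the class is taken up, the gap at ωB97M-V/def2-TZVP is estimated as the gap at B3LYP-D3(BJ)/def2-SVP, plus or minus 0.8 kcal/mol in eight cases of ten; a barrier by itself moves by 5.6 kcal/mol in the median, at least twice as far as a gap (0.1 kcal/mol); the 0.8 kcal/mol comes from the spread of the gaps' moves and says nothing of the error of either level. This pair's own move of the gap, 0.2 kcal/mol, lies within the 0.8 kcal/mol that covers eight cases of ten; the pair's order holds: the pentafluorophenyl member has the lower barrier at B3LYP-D3(BJ)/def2-SVP and at ωB97M-V/def2-TZVP.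

How often such an estimate holds was counted on some computed cases of the class; for further cases it may hold less often.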